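What can be read off before any energy is in hand? The methoxy member reacts as `CO/[CH:4]=[CH:3]/[CH:8]=[CH:1]/C.FC[CH:2]=[O:7]>>CO[C@H:4]1[CH:3]=[CH:8][C@@H:1](C)[O:7][C@H:2]1CF`. C4 carries the methoxy group and C1 carries a methyl group, and these two carbons are the ends of the diene. C2, the aldehyde carbon, carries the fluoromethyl group, and O7 is its carbonyl oxygen. Two bonds form, C4-C2 and C1-O7, and the product `CO[C@H:4]1[CH:3]=[CH:8][C@@H:1](C)[O:7][C@H:2]1CF` has a ring of six atoms as drawn. C3-C8 rises to a double bond, while C4-C3, C8-C1 and C2-O7 each drop to a single bond. The acetoxy member starts from `C/[CH:1]=[CH:8]/[CH:3]=[CH:4]/OC(C)=O` and the same aldehyde. What is changed, and where? The group on C4 is changed, methoxy against acetoxy, and C4 is an atom that gains a bond. The methyl group on C1 and the fluoromethyl group on C2 stay as drawn.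

What should that swap do to the barrier? The forecaster pictured the occupied orbital of the diene meeting the empty orbital of the carbonyl. It reasoned that the methoxy oxygen would push its lone pair into the diene and lift that occupied level. It reasoned that the acetoxy oxygen would share its lone pair with the neighbouring ester carbonyl. The acetoxy diene should then be the weaker nucleophile, and its transition state should sit higher. The forecaster expected the methoxy member to have the lower barrier, and it guessed a size for the gap.

Unless the sentence names something else, read every energy as electronic energy at ωB97M-V/def2-TZVP on geometries from B3LYP-D3(BJ)/def2-SVP in the gas phase and every barrier as measured from the separated molecules. The blind forecast that the methoxy member would have the lower barrier does not hold: the barrier in electronic energy above the separated molecules at ωB97M-V/def2-TZVP//B3LYP-D3(BJ)/def2-SVP in the gas phase for the methoxy member, 23.3 kcal/mol, is higher than that for the acetoxy member, 20.1 kcal/mol. As to the size, the blind forecast of 3.0 kcal/mol for the gap by which the methoxy member would lie below the other, both barriers taken in electronic energy above the separated molecules at ωB97M-V/def2-TZVP//B3LYP-D3(BJ)/def2-SVP in the gas phase, came out 6.2 kcal/mol too large. How large is the effect from one member to the other? In the calculation, the barrier in electronic energy above the separated molecules at ωB97M-V/def2-TZVP//B3LYP-D3(BJ)/def2-SVP in the gas phase of the acetoxy member lies 3.2 kcal/mol below that of the methoxy member.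

What has to be known next is how each saddle point is built. The bond to ask about is C4-C2, on the carbon that bears the changed group, and then C1-O7 at the other end of the diene. A scale is needed for that question: bond orders are Wiberg bond orders in the IAO basis, at B3LYP-D3(BJ)/def2-SVP. How far has each forming bond come in each member, and how evenly? The two members are about the same in the mean share of their change in bond order that the two forming bonds have made, the share of its change in bond order that C4-C2 has made, the share of its change in bond order that C1-O7 has made and the synchronicity, all at the transition state. Where on the path do the saddle points stand? The transition state is central in both members.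

And where does the step end? In the calculation, the reaction energy in electronic energy between the separate, relaxed molecules of the two sides at ωB97M-V/def2-TZVP//B3LYP-D3(BJ)/def2-SVP in the gas phase for the methoxy member, -25.6 kcal/mol, is higher than that for the acetoxy member, -31.0 kcal/mol. Last, what do the barriers look like on the geometry's own level? The barrier in electronic energy above the separated molecules at B3LYP-D3(BJ)/def2-SVP in the gas phase for the methoxy member, 17.0 kcal/mol, is higher than that for the acetoxy member, 13.6 kcal/mol.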